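`CC[N+:2](=[CH2:5])[O-:9].C[C:6](C(F)(F)F)=[CH2:7]`

I have to make C5-C7 and O9-C6, and the drawing shows no bond breaking outright. Here is the step, with labels on the reacting atoms: `CC[N+:2](=[CH2:5])[O-:9].C[C:6](C(F)(F)F)=[CH2:7]>>CC[N:2]1[CH2:5][CH2:7][C@:6](C)(C(F)(F)F)[O:9]1`. As drawn, from left to right, this step is a 1,3-dipolar cycloaddition of a nitrone to an alkene.

I read the left side. N2 carries the positive formal charge and an ethyl group. O9 is bonded to N2 and carries the negative formal charge. C5 is a methylene carbon, double-bonded to N2. That gives me the three atoms C5, N2 and O9 in a row, with N2 in the middle.

Now the right side. C7 is a methylene end. It is double-bonded to C6. C6 bears a methyl group and a trifluoromethyl group and has no hydrogen. So the labels fix the pairing: C5 goes to C7, and O9 goes to C6. The product ring holds N2, C5, C7, C6 and O9, five atoms in all. C5-N2 drops to a single bond. C7-C6 drops to a single bond. C6 ends up with four different substituents: O9, C7, the methyl group and the trifluoromethyl group. Both formal charges are gone on the right side of the arrow.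

That finishes the drawing. I fix the conventions now, once. For the bonds: by bond order is meant the Wiberg bond order in the IAO basis, by charge the IAO charge. For the energies: the level is B3LYP-D3(BJ)/def2-SVP in the gas phase, the energies are given in electronic energy and a barrier is counted from the complex of the two partners, unless something else is named. The transition state computed for this step is the endo one; the exo one lies lower in energy. Endo and exo go by the alkene's methyl group here, and not by its trifluoromethyl group.

I walk the path from the reactant end. Where does the transition state lie? 46% of the stretch of the path in which the bonds change lies before the transition state. I stay at that spot and look at C5-C7 and O9-C6: 46% of the way along the stretch of the path in which the bonds change, the electronic energy at B3LYP-D3(BJ)/def2-SVP in the gas phase lies 10.6 kcal/mol above the complex of the two partners; C5-C7 measures 2.15 Å (bond order 0.41), O9-C6 measures 2.16 Å (0.30). How far have the bond changes come at that spot? Judged by how far the bond changes have come at the transition state, 36% on average (under 40% early, over 60% late), the transition state is early; the per cent of the stretch says where it lies on the way, which is another measure. How high is the climb? I take it as a barrier of 10.6 kcal/mol in electronic energy above the complex of the two partners at B3LYP-D3(BJ)/def2-SVP in the gas phase. A second level in the calculation puts it at a barrier of 14.2 kcal/mol in electronic energy above the complex of the two partners at ωB97M-V/def2-TZVP//B3LYP-D3(BJ)/def2-SVP in the gas phase. The path runs in one stage.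

I keep walking and read C5-C7 and O9-C6 again: 99% of the way along the stretch of the path in which the bonds change, the electronic energy at B3LYP-D3(BJ)/def2-SVP in the gas phase lies 20.4 kcal/mol below the complex of the two partners; C5-C7 measures 1.56 Å (bond order 0.97), O9-C6 measures 1.58 Å (0.85). The path goes on beyond the point at 99% of that stretch: the energy there is still 7.3 kcal/mol above the minimum at the product end of the path. The whole step carries a -27.7 kcal/mol reaction energy in electronic energy between the minima at the two ends of the path at B3LYP-D3(BJ)/def2-SVP in the gas phase.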